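Two reactions for my notes: `FC(F)(F)[C:8]#[N+:3][O-:7].C/[CH:9]=[N:6]/c1ccccc1>>C[C@@H:9]1[O:7][N:3]=[C:8](C(F)(F)F)[N:6]1c1ccccc1` and `[CH:8]#[N+:3][O-:7].C/[CH:9]=[N:6]/c1ccccc1>>C[C@@H:9]1[O:7][N:3]=[CH:8][N:6]1c1ccccc1`.

The pair shown is made of two reactions of a single class: from left to right as drawn, a 1,3-dipolar cycloaddition of a nitrile oxide to an imine each time.

Same in both: the imine `C/[CH:9]=[N:6]/c1ccccc1` on the left-hand side, where C9 carries a methyl group and a hydrogen and is double-bonded to N6, and N6 carries a phenyl ring. Its partner is a nitrile oxide, with C8 triple-bonded to N3 and N3 single-bonded to O7, a formal plus charge on N3 and a formal minus charge on O7. In the trifluoromethyl member that partner is `[O-][N+]#CC(F)(F)F`; in the hydrogen member it is `C#[N+][O-]`.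

Each right-hand side is one molecule with no formal charges, a ring of five atoms running C9, O7, N3, C8, N6 and back to C9: `C[C@@H]1ON=C(C(F)(F)F)N1c1ccccc1` for the trifluoromethyl member, `C[C@@H]1ON=CN1c1ccccc1` for the hydrogen member.

The bond changes are the same in both members. Two bonds are new: C8-N6 forms and O7-C9 forms. No drawn bond is gone from the right-hand side. N6-C9 drops to a single bond. C8-N3, triple on the left-hand side, stands as a double bond on the right-hand side.

The one thing changed is the group on C8: a trifluoromethyl group in the trifluoromethyl member, a hydrogen atom in the hydrogen member. On each side it stands directly on C8, an atom whose bonds change, and on the right-hand side C8 is the ring carbon between N3 and N6.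

Two reaction energies within 1.0 kcal/mol of each other are too close to call; otherwise the more negative one is named as the lower; for both members the reaction energy is taken between the separate, relaxed molecules of the two sides, right-hand side less left-hand side; neither the kind of energy nor the medium changes: each number is an electronic reaction energy in the gas phase; reactants and products keep the structures optimised at B3LYP-D3(BJ)/def2-SVP, at whichever level their energy is computed.

The reaction energies at M06-2X/def2-TZVP are -45.5 kcal/mol (the trifluoromethyl member) and -43.2 kcal/mol (the hydrogen member); the difference comes to 2.3 kcal/mol, and the lower value belongs to the trifluoromethyl member.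

The trifluoromethyl member's reaction energy at ωB97M-V/def2-TZVP amounts to -47.5 kcal/mol, the hydrogen member's to -44.6 kcal/mol; the two differ by 2.9 kcal/mol, with the trifluoromethyl member the lower.

Subtracting the trifluoromethyl member's reaction energy from the hydrogen member's gives the energy of a formal exchange: the hydrogen member's reaction forwards, the trifluoromethyl member's backwards.

The trifluoromethyl member's reaction energy shifts by -2.0 kcal/mol between M06-2X/def2-TZVP and ωB97M-V/def2-TZVP; the hydrogen member's shifts by -1.4 kcal/mol; the difference between the two changes by 0.6 kcal/mol, from +2.3 kcal/mol to +2.9 kcal/mol.

The count for this class covers 79 pairs built from 66 reactions: one reaction energy shifts by 2.7 kcal/mol and a pair's difference by 0.9 kcal/mol (median sizes); in eight pairs out of ten the difference changes by 1.3 kcal/mol at most; for the 64 pairs that can be ranked at M06-2X/def2-TZVP, the ranking at ωB97M-V/def2-TZVP is the same in 57, reversed in none and too close to call in 7; that count includes this pair.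

In the case of one more pair from this class, the difference at ωB97M-V/def2-TZVP can be put equal to the one at M06-2X/def2-TZVP, a rule that is off by 1.3 kcal/mol or less eight times out of ten; the ranking is kept in 57 of 64 ranked pairs; one reaction energy alone shifts by 2.7 kcal/mol in the median, at least double the 0.9 kcal/mol of a difference; the 1.3 kcal/mol reflects how the differences scatter, not how accurate either level is.

The rule, applied to this pair, misses by 0.6 kcal/mol, within the 1.3 kcal/mol allowed; the trifluoromethyl member stays the lower member, at M06-2X/def2-TZVP and at ωB97M-V/def2-TZVP.

How often such an estimate holds was counted on some computed cases of the class; for further cases it may hold less often.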